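`[CH:4]#[N+:3][O-:9].CC[C:1](C)=[CH2:8]>>CC[C@@:1]1(C)[O:9][N:3]=[CH:4][CH2:8]1`

`C=C[C:4]#[N+:3][O-:9].CC[C:1](C)=[CH2:8]>>C=C[C:4]1=[N:3][O:9][C@:1](C)(CC)[CH2:8]1`

One class holds both reactions shown: taken from left to right as drawn, either one is a 1,3-dipolar cycloaddition of a nitrile oxide to an alkene.

The hydrogen member and the vinyl member share the same alkene on the left-hand side, with C1 double-bonded to the methylene end C8 and carrying a methyl and an ethyl group, and they share the same changes of bonds. Each left-hand side holds two separate molecules: that alkene and a nitrile oxide, whose chain runs C4, N3, O9, with a triple bond C4-N3, a formal positive charge on N3 and a formal negative charge on O9. Each right-hand side holds one neutral molecule with a five-membered ring, running O9, N3, C4, C8, C1 and back to O9. Two bonds are new there: C4-C8 forms and O9-C1 forms. C4-N3 drops to a double bond and C8-C1 drops to a single bond; no link between two atoms is gone. The one group that is changed sits on C4: a hydrogen atom in the hydrogen member, a vinyl group in the vinyl member. On the left-hand side C4 is the end of the nitrile oxide chain; on the right-hand side it is the ring carbon double-bonded to N3. On each side the group stands directly on an atom whose bonds change.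

Lower means more negative or less positive, and a lower member is named only where the two differ by more than 1.0 kcal/mol; one definition serves both members: right-hand side less left-hand side, taken between the separate, relaxed molecules of the two sides; structures are not part of the comparison: reactants and products are those of B3LYP-D3(BJ)/def2-SVP, and so are the harmonic frequencies; the level B3LYP-D3(BJ)/def2-SVP and the gas phase are common to the four reaction energies; free energy is meant at 298.15 K, with each molecule as an ideal gas at 1 atm; a product that is one molecule has less free motion than the two reactants had, and only the free energy counts that loss of entropy. Taken in electronic energy, the reaction energy is -45.8 kcal/mol in the hydrogen member's case and -47.0 kcal/mol in the vinyl member's; the difference comes to 1.2 kcal/mol, and the lower value belongs to the vinyl member. The hydrogen member has a reaction energy of -29.3 kcal/mol in free energy, the vinyl member one of -29.4 kcal/mol; neither is named as the lower, since 0.1 kcal/mol is too close to call. Subtracting the hydrogen member's reaction energy from the vinyl member's gives the energy of a formal exchange: the vinyl member's reaction forwards, the hydrogen member's backwards. The hydrogen member's reaction energy shifts by +16.5 kcal/mol between electronic energy and free energy; the vinyl member's shifts by +17.6 kcal/mol; that takes the difference from -1.2 kcal/mol to -0.1 kcal/mol: a change of 1.1 kcal/mol. From 961 reactions of this class 865 pairs were formed and counted: the median shift of a reaction energy is 17.2 kcal/mol in size, the median change of a difference 0.5 kcal/mol; eight in ten differences change by 1.0 kcal/mol or less; 624 pairs can be ranked in electronic energy, and in free energy the ranking is unchanged in 553, reversed in none and lost, as too close, in 71; this pair is part of that count. On a further pair from this class, the difference in electronic energy serves as the estimate in free energy, to within 1.0 kcal/mol eight times out of ten; in 553 of the 624 ranked pairs the lower member stays the same; one reaction energy alone shifts by 17.2 kcal/mol in the median, at least double the 0.5 kcal/mol of a difference; the 1.0 kcal/mol reflects how the differences scatter, not how accurate the harmonic treatment is. In this pair the difference changes by 1.1 kcal/mol, outside the rule's 1.0 kcal/mol; in electronic energy the lower reaction energy belongs to the vinyl member; in free energy the call is too close.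

How often such an estimate holds was counted on some computed cases of the class; for further cases it may hold less often.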